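How close did a forecast made from the structures alone come to the calculation for this step, and what does the saddle point look like?

Start with what the forecaster had in front of it: the structures, the bonds that change, the level and the medium. Nothing from the calculation reached it, neither a length nor an energy. The step as drawn is `c1ccc([N+:1](=[CH2:2])[O-:8])cc1.FC(F)(F)C(F)(F)[CH:4]=[CH2:6]>>FC(F)(F)C(F)(F)[C@@H:4]1[O:8][N:1](c2ccccc2)[CH2:2][CH2:6]1`. As drawn, from left to right, this step is a 1,3-dipolar cycloaddition of a nitrone to an alkene. Partner A is `[CH2:2]=[N+:1]([O-:8])c1ccccc1`, which bears N1, C2 and O8, and partner B is `[CH2:6]=[CH:4]C(F)(F)C(F)(F)F`, which bears C4 and C6. Two bonds form, C2-C6 and O8-C4. The product holds a five-membered ring of C4, O8, N1, C2 and C6, with the pentafluoroethyl group on C4 and the phenyl group on N1.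

The forecaster reasoned that inductive withdrawal by the pentafluoroethyl group should leave the alkene electron-poor. It reasoned that the nitrone with its phenyl on nitrogen should be a reasonably good electron donor. It judged that such a pairing should make the step moderately facile. The forecaster also reasoned that inductive activation should be weaker than conjugative activation. That would put the barrier near the middle of the range it assumed for nitrones with simple alkenes. The forecaster expected O8-C4 to be the longer forming bond at the transition state because inductive withdrawal should leave C4 less nucleophilic. It expected C2-C6 at the terminal carbon to be the shorter one. The forecaster concluded that a moderately exothermic ring closure and two forming bonds still long against their final lengths should mean an early transition state.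

Now the calculation. The optimised saddle point has a single imaginary frequency of 331i cm-1, and along the path the bonds change in one stage. Look at how that motion is shared out: C2-C6 makes up 75% of the stretching of the two forming bonds in the imaginary mode, and O8-C4 makes up 25% of the stretching of the two forming bonds in the imaginary mode.

Take the carbon-carbon bond. The ring comes to a C2-C6 distance of 1.54 Å at the product end of the path, against a C2-C6 distance of 2.17 Å at the transition state. The forecast of 2.15 Å for C2-C6 turned out 0.02 Å too short, which counts as a hit.

On the oxygen side, the geometry holds an O8-C4 distance of 1.44 Å at the product end of the path, against an O8-C4 distance of 2.24 Å at the transition state. The forecast of 2.35 Å for O8-C4 turned out 0.11 Å too long, which counts as a hit.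

Lengths are one measure and bond orders are another. The charges are IAO charges and the bond orders are of Wiberg's kind, in the IAO basis, at B3LYP-D3(BJ)/def2-SVP. How far have the bonds come at the saddle point? The structure has C2-C6 with a bond order of 0.38 at the transition state and O8-C4 with a bond order of 0.27. Among the bonds inside the partners, it carries C2-N1 with a bond order of 1.35, C6-C4 with a bond order of 1.56 and N1-O8 with a bond order of 1.24. Expressed as progress, C2-C6 has made 38% of its change in bond order, and O8-C4 has made 27% of its change in bond order. On average the two forming bonds stand at 32% of their change in bond order. The blind forecast that the transition state would be early holds: the saddle point is early.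

Next come the energies. Here the level is ωB97M-V/def2-TZVP//B3LYP-D3(BJ)/def2-SVP in the gas phase, energies are told in electronic energy and a barrier is measured from the complex of the two partners, save where something else is named. Across the frontier orbitals of the two separate partners, the gap from the HOMO of partner A to the LUMO of partner B at B3LYP-D3(BJ)/def2-SVP, 5.1 eV, is smaller than the gap from the HOMO of partner B to the LUMO of partner A at B3LYP-D3(BJ)/def2-SVP, 6.9 eV. Reaching the saddle point costs each partner a change of shape, and the electronic distortion energy of partner A at B3LYP-D3(BJ)/def2-SVP in the gas phase, 9.3 kcal/mol, and that of partner B, 8.7 kcal/mol, are about the same. Against that stands an electronic interaction energy of -17.3 kcal/mol between the two distorted partners at the transition state at B3LYP-D3(BJ)/def2-SVP in the gas phase. Over the whole step the calculation gives a reaction energy that comes to -35.4 kcal/mol in electronic energy between the minima at the two ends of the path at ωB97M-V/def2-TZVP//B3LYP-D3(BJ)/def2-SVP in the gas phase.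

That leaves the climb itself. The step carries a 12.2 kcal/mol barrier in electronic energy above the complex of the two partners at ωB97M-V/def2-TZVP//B3LYP-D3(BJ)/def2-SVP in the gas phase. The blind forecast of 14.0 kcal/mol for the barrier in electronic energy above the complex of the two partners at ωB97M-V/def2-TZVP//B3LYP-D3(BJ)/def2-SVP in the gas phase turned out 1.8 kcal/mol too high, which counts as a hit.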